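Look at `Brc1ccc([C:8]([O:3][CH2:6][CH:7]=[CH2:2])=[CH2:5])cc1` with me. On seeing it the forecaster thought of a shift around six atoms, O3, C8, C5, C2, C7 and C6. What has to happen is plain from the drawing. C5-C2 forms and O3-C6 breaks. C8-O3 rises to a double bond, C6-C7 rises to a double bond, C5-C8 drops to a single bond and C7-C2 drops to a single bond. What you end with is the ketone `Brc1ccc([C:8](=[O:3])[CH2:5][CH2:2][CH:7]=[CH2:6])cc1`.

How did the forecaster go on from there? It reasoned that the reaction should run strongly downhill, since a carbon-oxygen double bond would replace a carbon-carbon double bond and the aryl ring would end up next to the new carbonyl group. The forecaster expected the bromophenyl group on C8 to steady negative charge gathering on the oxygen-bearing fragment, so that the barrier should lie somewhat under that of the unsubstituted parent. For the geometry, the forecaster pictured a stretched carbon-oxygen bond and a still long carbon-carbon contact, as it thought usual for a chair-like shift of this kind. On the look of the transition state the forecaster wavered, and it concluded that the strong release of energy should make the transition state early.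

Now to the calculation, and you start with the shape. The reacting atoms form a ring of six atoms at the saddle point, a chair, and the path has a single stage. How long is the new contact there? The optimised structure has C5-C2 measuring 2.31 Å at the transition state, on the way to C5-C2 measuring 1.55 Å at the product end of the path. The blind forecast of 2.20 Å for C5-C2 at the transition state came out 0.11 Å too short, which counts as a hit. And the bond to oxygen? It begins with O3-C6 measuring 1.43 Å at the reactant end of the path, and the saddle point shows O3-C6 measuring 1.87 Å at the transition state. On this second distance, the forecast of 1.92 Å for O3-C6 came out 0.05 Å too long, which counts as a hit.

How far have the bonds come in terms of electrons? A word on terms: by bond order is meant the Wiberg bond order in the IAO basis, by charge the IAO charge, at B3LYP-D3(BJ)/def2-SVP. In the calculation C5-C2 stands at 33% of its change in bond order at the transition state, and O3-C6 stands at 48% of its change in bond order. For the pair, the two forming and breaking bonds have made 41% of their change in bond order on average. The four flanking bonds carry a bond order of 1.31 for C8-O3, a bond order of 1.35 for C6-C7 and a bond order of 1.47 for C5-C8, along with a bond order of 1.55 for C7-C2. That brings you to where the saddle point sits along the path: the blind forecast that the transition state would be early does not hold: this is a central transition state.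

What remains is the energy. You need the convention once: what follows is electronic energy at ωB97M-V/def2-TZVP on geometries from B3LYP-D3(BJ)/def2-SVP in the gas phase wherever nothing else is named, with each barrier counted from the reactant at its lowest located minimum. Across the reaction the computed balance is a -20.9 kcal/mol reaction energy in electronic energy between the separate, relaxed molecules of the two sides at ωB97M-V/def2-TZVP//B3LYP-D3(BJ)/def2-SVP in the gas phase. How high is the climb? With the geometry's own functional you get a barrier of 24.1 kcal/mol in electronic energy above the reactant at its lowest located minimum at B3LYP-D3(BJ)/def2-SVP in the gas phase. A range-separated functional yields a barrier of 29.5 kcal/mol in electronic energy above the reactant at its lowest located minimum at ωB97X-D/def2-TZVP//B3LYP-D3(BJ)/def2-SVP in the gas phase. The reference level returns a barrier of 29.3 kcal/mol in electronic energy above the reactant at its lowest located minimum at ωB97M-V/def2-TZVP//B3LYP-D3(BJ)/def2-SVP in the gas phase. The blind forecast of 25.0 kcal/mol for the barrier in electronic energy above the reactant at its lowest located minimum at ωB97M-V/def2-TZVP//B3LYP-D3(BJ)/def2-SVP in the gas phase came out 4.3 kcal/mol too low.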